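The forecaster could see the two structures, the bonds that change, the level and the medium, and it could see no number of the calculation. The step as drawn is `CC(=O)[CH:5]=[N+:2]=[N-:8].C1CC1[C:3]#[CH:7]>>CC(=O)[C@@H:5]1[N:2]=[N:8][C:3](C2CC2)=[CH:7]1`. As drawn, from left to right, this step is a 1,3-dipolar cycloaddition of a diazo compound to an alkyne. Partner A is `CC(=O)[CH:5]=[N+:2]=[N-:8]`, which bears N2, C5 and N8, and partner B is `[CH:7]#[C:3]C1CC1`, which bears C3 and C7.

In partner A, N2 stands between C5 and N8, and C5 bears a hydrogen and the acetyl group. In partner B, C3 bears the cyclopropyl group, and C7 is the terminal carbon with its hydrogen. Two bonds form, C5-C7 and N8-C3, so the product holds a ring of five atoms: C5, N2, N8, C3 and C7. In that ring C5-N2 drops to a single bond, and the triple bond C7-C3 of partner B appears as a double bond.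

The forecaster reasoned that the alkyne was only mildly activated and that the acyl group deactivated the dipole. Both features were expected to weigh on the barrier above the complex of the two partners. The forecaster reasoned that the carbon-carbon bond paired the ends with the larger coefficients. C5-C7 should therefore be the shorter of the two forming bonds at the transition state, and N8-C3 should be the longer one. The forecaster judged the reaction strongly exothermic and the breaking bonds to be only pi bonds. The transition state should then be early, and both forming bonds should still be long.

The calculation starts from the shape of the path. The path has a single stage. At the transition state the reacting atoms form a ring of five atoms, and the carbonyl group on C5 is s-trans, its oxygen on the side of its bond to C5 away from the double bond C5-N2.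

The optimised structure has C5-C7 measuring 2.20 Å at the transition state. The forecast of 2.22 Å for C5-C7 is 0.02 Å longer than the calculated value and counts as a hit. The nitrogen-carbon contact of the same structure comes out as N8-C3 measuring 2.29 Å. The forecast of 2.55 Å for N8-C3 is 0.26 Å longer than the calculated value. Against these stand C5-C7 measuring 1.49 Å at the product end of the path and N8-C3 measuring 1.44 Å.

For the bonding itself, the charges are IAO charges and the bond orders are of Wiberg's kind, in the IAO basis, at B3LYP-D3(BJ)/def2-SVP. The two new contacts show C5-C7 with a bond order of 0.32 at the transition state and N8-C3 with a bond order of 0.27. Within the two partners the calculation shows C5-N2 with a bond order of 1.26, C7-C3 with a bond order of 2.50 and N2-N8 with a bond order of 2.29. Set on a scale from one end of the path to the other, C5-C7 stands at 31% of its change in bond order, and N8-C3 stands at 24% of its change in bond order. On average the two forming bonds stand at 28% of their change in bond order. The blind forecast that the transition state would be early holds: the saddle point is early.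

For the energetics, unless something else is named, an energy here is an enthalpy at ωB97M-V/def2-TZVP on geometries from B3LYP-D3(BJ)/def2-SVP in the gas phase and a barrier is counted from the complex of the two partners. The orbitals of the separate molecules come in here, with the HOMO of partner A at -6.9 eV at B3LYP-D3(BJ)/def2-SVP and the LUMO of partner A at -2.2 eV at B3LYP-D3(BJ)/def2-SVP. Partner B offers the HOMO of partner B at -6.8 eV at B3LYP-D3(BJ)/def2-SVP and the LUMO of partner B at 0.9 eV at B3LYP-D3(BJ)/def2-SVP. Between the two molecules, the gap from the HOMO of partner B to the LUMO of partner A at B3LYP-D3(BJ)/def2-SVP, 4.7 eV, is smaller than the gap from the HOMO of partner A to the LUMO of partner B at B3LYP-D3(BJ)/def2-SVP, 7.8 eV. At the saddle point, partner A has given up 0.05 e of charge at the transition state, and partner B has taken up 0.05 e of charge at the transition state.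

The price of reshaping the molecules is the next question. The electronic distortion energy of partner B at B3LYP-D3(BJ)/def2-SVP in the gas phase, 9.6 kcal/mol, is smaller than that of partner A, 20.7 kcal/mol. The 20.7 kcal/mol of electronic energy to distort partner A, the 9.6 kcal/mol of electronic energy to distort partner B and the electronic interaction energy of -15.5 kcal/mol between them add up to the barrier of 14.8 kcal/mol in electronic energy above the separated molecules at B3LYP-D3(BJ)/def2-SVP in the gas phase. The path as a whole comes with a reaction energy of -43.2 kcal/mol at ωB97M-V/def2-TZVP//B3LYP-D3(BJ)/def2-SVP in the gas phase, in enthalpy, between the minima at the two ends of the path. The climb of the step itself is a barrier of 21.6 kcal/mol at ωB97M-V/def2-TZVP//B3LYP-D3(BJ)/def2-SVP in the gas phase, in enthalpy, above the complex of the two partners. The blind forecast of 18.0 kcal/mol for the barrier in enthalpy above the complex of the two partners at ωB97M-V/def2-TZVP//B3LYP-D3(BJ)/def2-SVP in the gas phase lies 3.6 kcal/mol under the calculated value.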